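The bonds to settle in `C/[N:1]=[CH:4]/[O:7][C:3](=O)c1ccc(Cl)cc1>>C[N:1]([CH:4]=[O:7])[C:3](=O)c1ccc(Cl)cc1` are N1-C3, which forms, and O7-C3, which breaks. The step drawn here, read from left to right, is a Mumm rearrangement. Read the two sides against each other. On the left, C3, with its carbonyl group and its chlorine-bearing benzene ring, is bonded to O7, while N1 holds the methyl group and a double bond to C4. On the right, C3 is bonded to N1, and N1 has three carbon neighbours: the methyl carbon, C3 and C4. C4-N1 drops to a single bond. C4-O7 rises to a double bond. C4 keeps its hydrogen on both sides, and the product has two carbonyl groups on N1.

The saddle point for this move and the minima on both sides were optimised at B3LYP-D3(BJ)/def2-SVP. Every other level below is a single point on those geometries. How high is the barrier? How much energy separates reactant and product? And how far do these numbers differ from level to level?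

Unless something else is named, an energy here is an electronic energy at B3LYP-D3(BJ)/def2-SVP in the gas phase, and a barrier is counted from the reactant at its lowest located minimum. The calculation puts the step at a 22.8 kcal/mol barrier above the reactant at its lowest located minimum, in electronic energy at B3LYP-D3(BJ)/def2-SVP in the gas phase. Between the two ends it finds a reaction energy between the reactant and the product, each at its lowest located minimum, in electronic energy at B3LYP-D3(BJ)/def2-SVP in the gas phase that comes to -19.2 kcal/mol.

What does the step cost in a first single point on those same structures? This single point yields a 22.5 kcal/mol barrier above the reactant at its lowest located minimum, in electronic energy at B3LYP-D3(BJ)/6-31G(d)//B3LYP-D3(BJ)/def2-SVP in the gas phase. For the two ends it yields a reaction energy between the reactant and the product, each at its lowest located minimum, in electronic energy at B3LYP-D3(BJ)/6-31G(d)//B3LYP-D3(BJ)/def2-SVP in the gas phase that comes to -18.1 kcal/mol. In electronic energy in the gas phase, the change from B3LYP-D3(BJ)/def2-SVP to B3LYP-D3(BJ)/6-31G(d)//B3LYP-D3(BJ)/def2-SVP moves the barrier, counted from the reactant at its lowest located minimum, by 0.3 kcal/mol, which counts as about the same.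

Next in line is another single point on those structures. Here the calculation returns a 24.4 kcal/mol barrier above the reactant at its lowest located minimum, in electronic energy at B3LYP/6-31G(d)//B3LYP-D3(BJ)/def2-SVP in the gas phase. The two ends are separated by a reaction energy between the reactant and the product, each at its lowest located minimum, in electronic energy at B3LYP/6-31G(d)//B3LYP-D3(BJ)/def2-SVP in the gas phase that comes to -15.5 kcal/mol. In electronic energy in the gas phase, the change from B3LYP-D3(BJ)/def2-SVP to B3LYP/6-31G(d)//B3LYP-D3(BJ)/def2-SVP raises the barrier, counted from the reactant at its lowest located minimum, by 1.6 kcal/mol.

One single point remains. What does it say of this saddle point? The computed step stands at a 25.0 kcal/mol barrier above the reactant at its lowest located minimum, in electronic energy at ωB97X-D/def2-SVP//B3LYP-D3(BJ)/def2-SVP in the gas phase. For reactant and product there is a reaction energy between the reactant and the product, each at its lowest located minimum, in electronic energy at ωB97X-D/def2-SVP//B3LYP-D3(BJ)/def2-SVP in the gas phase that comes to -20.3 kcal/mol. In electronic energy in the gas phase, the change from B3LYP-D3(BJ)/def2-SVP to ωB97X-D/def2-SVP//B3LYP-D3(BJ)/def2-SVP raises the barrier, counted from the reactant at its lowest located minimum, by 2.2 kcal/mol.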